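We begin with the bonds that form and break, and we write the step on the board: `[CoH:5]<-1(<-[C-]#[O+])(<-[CH:4](=[CH2:3]1)C[C@@H](O)[C@H]1CC[C@H]2CC(C(=C)[C@@]12O)=O)(<-[P:1](c1ccccc1)(c1ccccc1)c1ccccc1)<-[C-]#[O+]>>[Co:5](<-[P:1](c1ccccc1)(c1ccccc1)c1ccccc1)([C@H:4]([CH3:3])C[C@@H](O)[C@@H]1[C@]2(O)C(=C)C(=O)C[C@@H]2CC1)(<-[C-]#[O+])<-[C-]#[O+]`. C3-H5 forms, and Co5-H5 and Co5-C3 pass into an agostic contact. What happens here is a hydride shift from cobalt to the end carbon of a bound alkene. On the metal we read a hydride H5 and the alkene C4-C3 held side-on, and the chain on C4 carries a hydroxyl group and ends in a fused bicyclic enone. The ligands of Co5 at the start include triphenylphosphine and two carbon monoxide ligands. This is a single step of the cycle, from a complex taken as already formed. At the start the alkene is already lined up with the bond from Co5 to H5. On Co5, P1 starts opposite H5, and at the end it still stands opposite H5. A neural network potential named OrbMol v2 supplied the energies and geometries; OrbMol v2 imitates ωB97M-V/def2-TZVPD, and a small network taught at that level on similar steps corrected energies and geometries alike. All three points were calculated with paired spins, as a singlet.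

The forecaster was given the drawing, the kind of step, the method and a note on the starting form, but no number. The forecaster reasoned that the strongly donating phosphine weakened and polarised the cobalt-hydrogen bond, which left H5 ready to migrate. It judged that little reorganisation was needed before the transfer began, and that the carbon monoxide ligands kept the metal electron-poor enough to hold the alkene without gripping it too tightly. It then expected a moderate barrier, above that of an unhindered terminal alkene, as the step placed a secondary alkyl on a crowded metal beside triphenylphosphine and the ring-bearing chain added further strain. It reasoned that the new carbon-hydrogen and cobalt-carbon bonds made up for the lost side-on donation, and that a neighbouring hydrogen or the hydroxyl oxygen might offer a weak contact. It judged that strain in the secondary alkyl still limited the product to modest exothermicity. It expected a saddle point between early and central with three-centre, agostic-like character, the cobalt-hydrogen bond only modestly stretched and the forming bond still long.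

Now we go to the calculation and write its energies on the board. The measure is gas-phase electronic energy, from the first minimum. Going forward, the hydride crosses a barrier of 1.6 kcal/mol. One initial conformer stands behind the barrier. For the barrier the guess was 9.0 kcal/mol, 7.4 kcal/mol too high. The end lies 1.5 kcal/mol below the start. The forecast of -5.0 kcal/mol for the end minus the start proved 3.5 kcal/mol too low. In one direction, forward or back, the barrier is near the error of the method. Zero-point energy is left out of the electronic energies, while a hydrogen moves in this step.

We follow the moving hydrogen first. Co5-H5 passes from 1.47 Å through 1.48 Å at the top of the barrier to 1.59 Å. The guess for Co5-H5 in the transition structure, 1.50 Å, turned out 0.02 Å too long. At the top of the barrier C3-H5 is 1.66 Å, in the final form 1.26 Å. The guess of 1.70 Å for C3-H5 in the transition state ended up 0.04 Å too long. The angle C4-Co5-H5 measures 89° at the top of the barrier. The angle Co5-H5-C3 measures 85° at the top of the barrier. Co5-C3 is 2.19 Å in the starting form, 2.13 Å at the top of the barrier and 2.13 Å in the final form. At the end H5 and C3 are held by Co5 in an agostic contact, which the drawing leaves out. Then we fill in the rest of the frame around the metal. At the top of the barrier Co5-C4 is 2.11 Å, in the final form 2.00 Å. C4-C3 goes from 1.36 Å in the starting form to 1.40 Å at the top of the barrier and to 1.46 Å in the final form. At the top of the barrier Co5-P1 measures 2.18 Å; it is 2.20 Å in the starting form and 2.14 Å in the final form. No other reactive group of the molecule was tested. One arrangement of the ligands was computed. Which carbon ends on cobalt was set by the drawing and not found by the calculation.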